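A forecaster working from the drawing alone can see the two molecules, which atoms they bring and which bonds must change, but no energy, no length and no bond order from the calculation. The drawing is this: `c1ccc(-[c:1]2nc[cH:8][n:3][n:9]2)cc1.CS[C:7]#[CH:4]>>CS[c:7]1[c:1](-c2ccccc2)nc[cH:8][cH:4]1.[N:3]#[N:9]`. As drawn, from left to right, this step is a Diels-Alder reaction of a triazine or pyridazine with an alkyne in which dinitrogen leaves in the same kinetic step. From the saddle point the path followed at this level leads down to the aromatic ring and N2 and passes the bicyclic adduct's geometry without stopping at a minimum. Partner A is `c1ccc(-[c:1]2nc[cH:8][n:3][n:9]2)cc1`, which bears C1, N3, C8 and N9, and partner B is `[CH:4]#[C:7]SC`, which bears C4 and C7.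

Take the structures as a chemist would at the desk. Partner A is a six-membered ring with three nitrogens. C1 carries the phenyl group and is bonded to N9, N9 is bonded to N3, and N3 is bonded to C8, which carries a hydrogen. Partner B is a terminal alkyne: C7 carries the methylthio group and C4 carries the hydrogen. Two carbon-carbon bonds form, C1-C7 and C8-C4. Two ring bonds break, C1-N9 and N3-C8. N9 and N3 stay bonded to each other and leave as dinitrogen, so the new six-membered ring holds one nitrogen, with the phenyl group and the methylthio group on neighbouring carbons.

The forecaster pictured an electron-poor ring meeting an electron-rich alkyne. It reasoned that closing the carbon framework would govern the saddle point. Loss of dinitrogen should come as a strongly downhill fragmentation once that framework exists. C1-N9 and N3-C8 should therefore be stretched only slightly from their ring values, and neither should be truly breaking yet. The forecaster thought the phenyl group would steady the ring a little and cost some reactivity. It assumed that alkynes would be less willing partners than the matching alkenes, and it judged the height of the barrier above the complex from those two points. The forecaster concluded that the saddle point should sit early, with the nitrogen-carbon bonds nearly intact and the new carbon-carbon bonds still long.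

Start with the two ring bonds that must go. Partner A begins with a C1-N9 distance of 1.35 Å at the reactant end of the path, and the optimised saddle point has a C1-N9 distance of 1.39 Å at the transition state. The forecast of 1.38 Å for C1-N9 was 0.01 Å too short, which counts as a hit. On the other side of the ring the calculation has an N3-C8 distance of 1.33 Å at the reactant end of the path and then an N3-C8 distance of 1.39 Å at the transition state. The forecast of 1.40 Å for N3-C8 was 0.01 Å too long, which counts as a hit.

Now the two new carbon-carbon bonds. C8-C4 at the transition state, 2.00 Å, is shorter than C1-C7, 2.41 Å. The path ends with a C1-C7 distance of 1.43 Å at the product end of the path and a C8-C4 distance of 1.39 Å.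

The next question is what all this costs. Energies are given in free energy (low modes after Grimme, 1 atm) at ωB97M-V/def2-TZVP//B3LYP-D3(BJ)/def2-SVP in the gas phase, unless something else is named, and a barrier is counted from the complex of the two partners. Both molecules have to be bent out of shape before they can bond, and the bill for that comes with its payback from the contact between them. The 18.8 kcal/mol of electronic energy to distort partner A, the 13.8 kcal/mol of electronic energy to distort partner B and the electronic interaction energy of -14.9 kcal/mol between them add up to the barrier of 17.7 kcal/mol in electronic energy above the separated molecules at B3LYP-D3(BJ)/def2-SVP in the gas phase. For the step as drawn, the calculated climb is a barrier in free energy (low modes after Grimme, 1 atm) above the complex of the two partners at ωB97M-V/def2-TZVP//B3LYP-D3(BJ)/def2-SVP in the gas phase that comes to 28.9 kcal/mol. The blind forecast of 26.0 kcal/mol for the barrier in free energy (low modes after Grimme, 1 atm) above the complex of the two partners at ωB97M-V/def2-TZVP//B3LYP-D3(BJ)/def2-SVP in the gas phase was 2.9 kcal/mol too low. For the whole step the calculation has a -93.2 kcal/mol reaction energy in free energy (low modes after Grimme, 1 atm) between the minima at the two ends of the path at ωB97M-V/def2-TZVP//B3LYP-D3(BJ)/def2-SVP in the gas phase.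

How far has each bond come at the saddle point? Bond orders are Wiberg bond orders in the IAO basis and charges are IAO charges, at B3LYP-D3(BJ)/def2-SVP. The bond order of C1-C7 at the transition state, 0.25, is smaller than that of C8-C4, 0.43, and the bond order of C1-N9 at the transition state, 1.21, and that of N3-C8, 1.22, are about the same. The two remaining bonds of the reacting core show an N9-N3 bond order of 1.63 at the transition state and a C7-C4 bond order of 2.33. In terms of progress, C1-C7 stands at 19% of its change in bond order, and C8-C4 stands at 30% of its change in bond order. On the ring side, C1-N9 stands at 13% of its change in bond order, and N3-C8 stands at 18% of its change in bond order. As for the ring bonds that go, along the path N3-C8 and C1-N9 change together. Along the path C1-N9 lags behind C8-C4. The path runs in two stages through a single transition state, with no minimum between them. The four forming and breaking bonds have made 20% of their change in bond order on average at the transition state. The blind forecast that the transition state would be early holds: the saddle point is early.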